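The 4-methoxyphenyl member: `COc1cc[c:7](-[c:8]2[n:9][o:1][c:3](=O)[o:5]2)cc1>>COc1cc[c:7]([N:9]=[C:8]=[O:5])cc1.O=[C:3]=[O:1]`

The 2-methoxyphenyl member: `COc1cccc[c:7]1-[c:8]1[n:9][o:1][c:3](=O)[o:5]1>>COc1cccc[c:7]1[N:9]=[C:8]=[O:5].O=[C:3]=[O:1]`

As drawn, from left to right, either reaction is a loss of carbon dioxide from a dioxazolone to an isocyanate (the Lossen type).

Same in both: the reactant is a dioxazolone, a five-membered ring with a carbonyl group, carrying a methoxy-substituted phenyl ring. Going round the ring: C8, N9, O1, C3, O5, and back to C8. C3 holds the carbonyl oxygen outside the ring, and C8 holds the aryl group through the C7-C8 bond. C7 is the phenyl carbon on that bond. The bond changes are the same too. One bond forms, C7-N9, so the aryl group ends up on nitrogen. Three bonds break: C7-C8, N9-O1 and C3-O5. That takes the ring apart. C8-O5 rises to a double bond, and so does O1-C3. Products: an aryl isocyanate, with C7 on N9 and the chain N9, C8, O5, plus carbon dioxide, made of C3, O1 and the carbonyl oxygen. The one thing changed is where the methoxy group stands on the phenyl ring. In the 4-methoxyphenyl member it stands opposite C7, further off from the reacting atoms, on a carbon that changes no bond. In the 2-methoxyphenyl member it stands on the carbon next to C7, and C7 is an atom that gains one bond and loses another.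

The barriers are told in electronic energy, in the gas phase; a barrier means, for both members, the height above the reactant at its lowest located minimum; no structure is optimised anew for either level: the geometries are those of B3LYP-D3(BJ)/def2-SVP; which barrier is the lower is said only for gaps over 1.0 kcal/mol.

The barriers at B3LYP-D3(BJ)/def2-SVP are 41.5 kcal/mol for the 4-methoxyphenyl member and 39.2 kcal/mol for the 2-methoxyphenyl member: the two lie 2.3 kcal/mol apart, and the 2-methoxyphenyl member has the lower barrier.

At ωB97M-V/def2-TZVP, the 4-methoxyphenyl member has a barrier of 44.8 kcal/mol and the 2-methoxyphenyl member one of 42.3 kcal/mol; the 2-methoxyphenyl member's is the lower by 2.5 kcal/mol.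

With the change of level the 4-methoxyphenyl member's barrier moves by +3.3 kcal/mol and the 2-methoxyphenyl member's by +3.1 kcal/mol; the gap, the 2-methoxyphenyl member's barrier less the 4-methoxyphenyl member's, goes from -2.3 kcal/mol to -2.5 kcal/mol: a move of 0.2 kcal/mol.

For the 269 pairs counted in this class, which 190 reactions make up, a barrier's move has a median size of 3.3 kcal/mol, a gap's move one of 0.3 kcal/mol, and eight of ten gaps move by no more than 0.7 kcal/mol; of the 63 pairs whose gap is called at B3LYP-D3(BJ)/def2-SVP, the order is kept at ωB97M-V/def2-TZVP by 34, turned round by 1 and too close to call for 28; this pair is one of those counted.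

Turning to a further pair of the class, the gap at ωB97M-V/def2-TZVP is usually found within 0.7 kcal/mol of the gap at B3LYP-D3(BJ)/def2-SVP; a barrier by itself moves by 3.3 kcal/mol in the median, at least twice as far as a gap (0.3 kcal/mol); none of these numbers says how accurate either level is.

Worked on this pair: a move of 0.2 kcal/mol, within the 0.7 kcal/mol that eight of ten keep; and the order stands: the lower barrier is the 2-methoxyphenyl member's at B3LYP-D3(BJ)/def2-SVP and at ωB97M-V/def2-TZVP.

How often such an estimate holds was counted on some computed cases of the class; for further cases it may hold less often.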